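Which bonds change in the step `C1C[N+:2]([O-:7])=[CH:3]C1.CN(C)C(=O)[C:5]#[N:1]>>CN(C)C(=O)[C:5]1=[N:1][C@@H:3]2CCC[N:2]2[O:7]1`, and what barrier does the calculation give for it? In `C1C[N+:2]([O-:7])=[CH:3]C1`, N2 bears O7 and a ring methylene group, with a formal positive charge on N2 and a formal negative charge on O7. C3, double-bonded to N2, bears one hydrogen and a ring methylene group; three methylene groups link C3 to N2, and the ring has five atoms. In `CN(C)C(=O)[C:5]#[N:1]`, C5 is triple-bonded to N1 and bears the carbonyl carbon of a dimethylamide group. The step drawn here, read from left to right, is a 1,3-dipolar cycloaddition of a nitrone to a cyano group. Two bonds form: C3-N1 joins the ring carbon of the nitrone to the cyano nitrogen, and O7-C5 joins the nitrone oxygen to the cyano carbon. C3-N2 drops to a single bond, and N1-C5 drops to a double bond. The product `CN(C)C(=O)[C:5]1=[N:1][C@@H:3]2CCC[N:2]2[O:7]1` has a new five-membered ring through O7, C5, N1, C3 and N2, fused to the original ring at C3-N2, and it carries no formal charges. C3 now bears hydrogen, a methylene group, N1 and N2, and is drawn as a stereocentre. Nothing was optimised in a solvent model: the gas-phase geometries are kept, and the energy in such a model is computed on them as they are; barriers are told in electronic energy, at B3LYP-D3(BJ)/def2-SVP; a barrier is counted from the separated molecules. From the gas phase to a conductor-like polarizable continuum model of acetonitrile this step's barrier goes from 4.7 kcal/mol to 9.1 kcal/mol, and the shift is +4.4 kcal/mol. With 56 steps of this class counted, this change of medium moves the barrier by +4.1 kcal/mol in the median; +1.6 kcal/mol to +6.2 kcal/mol covers eight of ten steps; this step is one of the counted; it lies within that span. For a further step that belongs to this class, the class's rule gives that step's barrier in the conductor-like model of acetonitrile as the one in the gas phase plus 4.1 kcal/mol, the margin being 2.5 kcal/mol, the farthest that the span runs from its median; such a margin leaves the continuum model's own error aside; at 2.5 kcal/mol the margin is over half of the median's 4.1 kcal/mol: the rule says which way the barrier shifts rather than how far. Taking this step as the case, 4.7 kcal/mol plus 4.1 kcal/mol is 8.8 kcal/mol; computed in the conductor-like model of acetonitrile, the barrier is 9.1 kcal/mol, and that leaves 0.3 kcal/mol, inside the margin; the barrier in the gas phase, left as it is, lies 4.4 kcal/mol from the value computed in the conductor-like model of acetonitrile.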